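Start with what you can read off the drawing: `CCC/[C:1]([C:2](C)=[O:8])=[C:6](\C)[CH3:4]>>CCC/[C:1](=[C:2](\C)[OH:8])[C:6](C)=[CH2:4]`. On the left, C2 carries a methyl group and the carbonyl oxygen O8, C1 carries a propyl chain, and C6 carries two methyl groups. One of those methyl groups is C4, and it bears H4. On the right, the former H4 sits on O8, C4 is a methylene end on C6, and C1 is doubly bonded to C2. So H4-O8 forms and H4-C4 breaks. In the same step, C4-C6 rises to a double bond, C1-C2 rises to a double bond, C6-C1 drops to a single bond, and C2-O8 drops to a single bond. The step drawn here, read from left to right, is a [1,5] sigmatropic shift of hydrogen from a methyl group, cis to the carbonyl group, to the oxygen of an enone or enal, giving a dienol.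

What would you expect from these structures alone? The forecaster reasoned that the hydrogen would move in one smooth event with no intermediate, so the path should have a single stage. The forecaster reasoned that a strong carbon-hydrogen bond would have to be largely broken, and it guessed the height of the barrier from that. The forecaster expected an uphill reaction, since the carbonyl group should be worth more than the hydroxyl group and the extra carbon-carbon double bond given in exchange. The forecaster concluded that the transition state should therefore be late and should look like the dienol. The forecaster inferred that H4-C4 would then change before H4-O8.

Now to the calculation, with one convention for all that comes: the setting, unless another is named: electronic energy, B3LYP-D3(BJ)/def2-SVP, the gas phase, with a barrier measured from the minimum at the reactant end of the path. The bond orders are of Wiberg's kind, in the IAO basis.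

How many stages does the path have? The blind forecast that the path would run in one stage holds: the path has a single stage.

Take H4 and its distances to O8 and C4: the point at 9% of the stretch of the path in which the bonds change has an electronic energy at B3LYP-D3(BJ)/def2-SVP in the gas phase of 10.5 kcal/mol above the minimum at the reactant end of the path, with 1.76 Å for H4-O8 (bond order 0.06), 1.10 Å for H4-C4 (0.86).

Where does the transition state lie? The transition state lies at 45% of the stretch of the path in which the bonds change. Stay with H4-O8 and H4-C4: the point at 45% of the stretch of the path in which the bonds change has an electronic energy at B3LYP-D3(BJ)/def2-SVP in the gas phase of 26.6 kcal/mol above the minimum at the reactant end of the path, with 1.24 Å for H4-O8 (bond order 0.42), 1.39 Å for H4-C4 (0.43).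

How do these two bonds stand against each other there? H4-C4 and H4-O8 are about equally far along at the transition state. Along the path, H4-C4 is half changed at 42% of the stretch of the path in which the bonds change, and H4-O8 is half changed at 44% of that stretch. As to the sequence, the blind forecast that H4-C4 would change before H4-O8 along the path stays open: the calculation does not settle it.

The blind forecast that the transition state would be late does not hold: early or late is judged here by the bond orders: on average the two forming and breaking bonds have come 54% of their way at the transition state (early under 40%, late over 60%), which makes it central; the place on the way, in per cent of the stretch, is a second measure.

How high is the climb? The calculation gives a 29.9 kcal/mol barrier above the minimum at the reactant end of the path, in electronic energy at ωB97M-V/def2-TZVP//B3LYP-D3(BJ)/def2-SVP in the gas phase. Beside it stands a 26.6 kcal/mol barrier above the minimum at the reactant end of the path, in electronic energy at B3LYP-D3(BJ)/def2-SVP in the gas phase. The blind forecast of 38.0 kcal/mol for the barrier in electronic energy above the minimum at the reactant end of the path at B3LYP-D3(BJ)/def2-SVP in the gas phase proved 11.4 kcal/mol too high.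

From the point at 45% of the stretch of the path in which the bonds change, the energy has 15.9 kcal/mol yet to fall to the minimum at the product end of the path. For the whole step, the calculation arrives at a 10.7 kcal/mol reaction energy between the minima at the two ends of the path, in electronic energy at B3LYP-D3(BJ)/def2-SVP in the gas phase.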